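In the lactone `COc1ccc([C:5]2=[CH:3][C@H:9](C)[O:8][C:2](=O)[CH2:7]2)cc1`, a para-methoxyphenyl group sits on the alkene carbon C5, a methyl group sits on the stereocentre C9, and C2 is the carbonyl carbon of the ester, joined to the methylene carbon C7. The step as drawn is `COc1ccc([C:5]2=[CH:3][C@H:9](C)[O:8][C:2](=O)[CH2:7]2)cc1>>COc1ccc([C:5](/[CH:3]=[CH:9]\C)=[CH2:7])cc1.O=[C:2]=[O:8]`. The step drawn here, read from left to right, is a retro-hetero-Diels-Alder loss of carbon dioxide from a 3,6-dihydro-2-pyranone to a diene. The reactant is one molecule, a six-membered ring of five carbons and one oxygen, with a cyclic ester linkage and one carbon-carbon double bond in the ring. The product side holds two molecules: the open-chain diene `[CH2:7]=[C:5](/[CH:3]=[CH:9]\C)c1ccc(OC)cc1` and carbon dioxide, `O=[C:2]=[O:8]`. Two bonds break, C7-C2 and C9-O8, and no pair of atoms that was unbonded in the reactant becomes bonded. C7-C5 rises to a double bond, and C7 ends as the terminal methylene group of the diene, with the para-methoxyphenyl group on the neighbouring carbon C5. C5-C3 drops to a single bond. C3-C9 rises to a double bond, drawn with Z geometry, with C5 and the methyl group on the same side. The stereocentre at C9 is gone on the product side. O8-C2 rises to a double bond, and C2 ends as the central carbon of carbon dioxide, with O8 as one of its two oxygens. The class is one in which one molecule becomes two; the level is B3LYP-D3(BJ)/def2-SVP in the gas phase, for geometries and harmonic frequencies too; the two reaction energies told here are taken between the separate, relaxed molecules of the two sides, as the product side's energy less the reactant side's. The correction of this step is -3.7 kcal/mol: its reaction energy is 7.3 kcal/mol in electronic energy and 3.6 kcal/mol with zero-point energy. Every vibration keeps some energy even at absolute zero, its zero-point energy; one molecule ends as two, so some vibrations have turned into free motion, and the product side holds less zero-point energy. Over 8,144 computed steps of every class in which one molecule becomes two (up to 24 non-hydrogen atoms), the corrections have their median at -3.8 kcal/mol; -5.0 kcal/mol to -2.4 kcal/mol holds four in five; for any such step of a class not counted here: take 3.8 kcal/mol off its electronic reaction energy; margin 1.4 kcal/mol. Within the class, over 492 counted steps, the correction has its median at -3.6 kcal/mol; -3.9 kcal/mol to -3.3 kcal/mol holds four of five; this step lies inside that range. The class's rule gives a further step's reaction energy with zero-point energy as its electronic reaction energy less 3.6 kcal/mol, give or take 0.3 kcal/mol, that range's farthest reach from its median; what the margin covers is the correction's spread, not the error of a reaction energy. For this step the count of molecules alone leads to 3.5 kcal/mol, the calculation to 3.6 kcal/mol: a gap of 0.1 kcal/mol, inside the count's margin of 1.4 kcal/mol. With the class known, 7.3 kcal/mol less 3.6 kcal/mol comes to 3.7 kcal/mol, which leaves 0.1 kcal/mol to the computed 3.6 kcal/mol, inside the class's margin of 0.3 kcal/mol; the two estimates are equally close.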